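I start at the reactant end of the path, with the two partners as drawn. Here is the step I have to think through: `Fc1c(F)c(F)c([C:2]([CH:5]=[C:6]=[O:7])=[O:8])c(F)c1F.CO[C:3]#[CH:4]>>CO[c:3]1[o:8][c:2](-c2c(F)c(F)c(F)c(F)c2F)[cH:5][c:6](=[O:7])[cH:4]1`.

The step drawn here, read from left to right, is a [4+2] cycloaddition of an alpha-oxoketene with an alkyne to a 4H-pyran-4-one.

I take the left partner. C2 carries the ring with five fluorines and is double-bonded to O8. C2 is also bonded to C5. C5 bears one hydrogen and is double-bonded to C6. C6 is double-bonded to O7. So this partner holds a chain of four atoms from O8 to C6.

Now the right partner. C3 carries the methoxy group, C4 carries one hydrogen, and a triple bond joins them.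

Then the right-hand side of the drawing. Two bonds form: O8-C3 and C6-C4. The product holds a six-membered ring with one oxygen in it. O7 stays outside that ring, on C6. The methoxy group stays on C3, and the fluorinated ring stays on C2. The drawing shifts inside the ring as well. O8-C2 drops to a single bond. C2-C5 rises to a double bond. C5-C6 drops to a single bond. C3-C4 drops to a double bond.

That settles the structures. Now I need numbers. For those, energies are given in electronic energy at B3LYP-D3(BJ)/def2-SVP in the gas phase, unless something else is named, and a barrier is counted from the complex of the two partners. Also, the bond orders are of Wiberg's kind, in the IAO basis.

As for the shape of the path, along the path the bonds change in one stage. I commit to that and turn to the saddle point.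

Where does the transition state lie? The transition state lies at 16% of the stretch of the path in which the bonds change.

And how far have the forming bonds moved at that point? The two forming bonds have made 13% of their change in bond order at the transition state, on average: by that measure (under 40% early, over 60% late) it is early; where it lies on the way, in per cent of the stretch, is another measure.

How high is the saddle point? The calculation gives a barrier in electronic energy above the complex of the two partners at B3LYP-D3(BJ)/def2-SVP in the gas phase that comes to 10.0 kcal/mol. Beside it stands a barrier in electronic energy above the complex of the two partners at ωB97M-V/def2-TZVP//B3LYP-D3(BJ)/def2-SVP in the gas phase that comes to 14.3 kcal/mol.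

Now I keep my eye on C6-C4 and O8-C3. 25% into the stretch of the path in which the bonds change, the electronic energy at B3LYP-D3(BJ)/def2-SVP in the gas phase stands at 9.2 kcal/mol above the complex of the two partners; O8-C3 is 2.64 Å long (bond order 0.03), C6-C4 is 1.96 Å long (0.44).

Do the two new bonds change together, or one after the other? Along the path O8-C3 lags behind C6-C4.

In which part of the stretch does each new bond make its change? C6-C4 reaches half of its change at 30% of the stretch of the path in which the bonds change, and O8-C3 reaches half of its change at 73% of that stretch.

I stay with O8-C3 and C6-C4. 99% into the stretch of the path in which the bonds change, the electronic energy at B3LYP-D3(BJ)/def2-SVP in the gas phase stands at 45.1 kcal/mol below the complex of the two partners; O8-C3 is 1.46 Å long (bond order 0.97), C6-C4 is 1.47 Å long (1.07).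

At 99% of that stretch the path is not yet at its end: the energy there lies 21.7 kcal/mol above the minimum at the product end of the path. The step as drawn has a reaction energy of -66.8 kcal/mol in electronic energy between the minima at the two ends of the path at B3LYP-D3(BJ)/def2-SVP in the gas phase.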